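In `N#CC[C:5]1=[CH:3][CH2:2][C:1](=O)[O:4][C@@H:9]1c1ccccc1>>N#CC/[C:5]([CH:3]=[CH2:2])=[CH:9]/c1ccccc1.O=[C:1]=[O:4]`, two bonds break, C2-C1 and C9-O4, and none forms as drawn. In the same step C2-C3 rises to a double bond, C5-C9 rises to a double bond, O4-C1 rises to a double bond, and C3-C5 drops to a single bond. The reactant `N#CC[C:5]1=[CH:3][CH2:2][C:1](=O)[O:4][C@@H:9]1c1ccccc1` is a six-membered ring of five carbon atoms and one oxygen atom, and it holds a cyclic ester group. Going round the ring, the carbonyl carbon C1 carries the exocyclic oxygen and is bonded to the ring oxygen O4 on one side and to the methylene carbon C2 on the other. C2 is joined to C3, which carries one hydrogen and is one end of the ring double bond. C5 is the other end of that double bond. C5 bears the cyanomethyl group, a methylene carbon linked to a cyano group, and is also bonded to C9. C9 carries one hydrogen and a phenyl group, is bonded to O4, and is the one stereocentre of the reactant. Two molecules result. Carbon dioxide, `O=[C:1]=[O:4]`, holds C1, O4 and the carbonyl oxygen. The remainder is the open-chain diene `[CH2:2]=[CH:3]/[C:5](=[CH:9]\c1ccccc1)CC#N`, whose four diene carbons run C2, C3, C5, C9 in a row. In this diene, C2 is a terminal methylene end and C3 carries its one hydrogen. C5, an inner carbon of the diene, keeps the cyanomethyl group. C9, the other end of the diene, keeps its hydrogen and the phenyl group, and it is a stereocentre no longer. The cyano group and the phenyl ring appear unchanged in the diene.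

As drawn, this reaction is a retro-hetero-Diels-Alder loss of carbon dioxide from a 3,6-dihydro-2-pyranone to a diene; a card of that class is counted over 55 such reactions that we have computed ourselves, each with a path that joins its two ends; all of them are computed here along the path that forms the new stereogenic double bond in the (Z) form, and start from a 3,6-dihydro-2-pyranone with groups at position 6 and on the double bond; the same holds of this reaction, which is not one of them. The level is ωB97M-V/def2-TZVP//B3LYP-D3(BJ)/def2-SVP in the gas phase, the energies are electronic, and a barrier counts from the minimum at the reactant end of the path. From 42.1 kcal/mol to 50.2 kcal/mol run the middle eight tenths of the card's barriers; their median, 46.4 kcal/mol, is what the card estimates for this reaction. Tried on its own members, each left out in turn, the median of the others misses the calculated barrier by 2.9 kcal/mol on the mean; 31% of these estimates lie within two kcal/mol. For this reaction the calculation gives a barrier of 49.0 kcal/mol. This barrier lies inside the span in which eight of ten of the card's barriers lie. The estimate missed by 2.6 kcal/mol, too low; that is about as large as the card's mean error of 2.9 kcal/mol. At the saddle point, C2-C1: between 1.72 Å and 1.79 Å in eight of ten of the card's reactions, 1.76 Å in their median, which is the estimate, 1.80 Å in the calculation, 0.04 Å apart; C9-O4: between 2.19 Å and 2.29 Å in eight of ten of the card's reactions, 2.25 Å in their median, which is the estimate, 2.25 Å in the calculation, 0.00 Å apart. Judged by how far the bond changes have come, the transition state is central.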